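The question: along the path of the step `O=[C:8]1[CH2:6][CH:3]=[C:7](c2ncco2)[C@H:5](c2ccccc2)[O:4]1>>O=[C:8]=[O:4].c1ccc(/[CH:5]=[C:7](/c2ncco2)[CH:3]=[CH2:6])cc1`, which bonds change, in what sequence, and how high is the barrier?

C5 carries a phenyl group and a hydrogen, and it is bonded to the ring oxygen O4 and to C7. C7 carries the oxazolyl group and is joined by the ring double bond to C3. C3 bears one hydrogen and is bonded to the methylene carbon C6. C6 is bonded to the carbonyl carbon C8, and C8 is bonded to O4, which completes the six-membered ring. The drawn products are carbon dioxide, `O=C=O`, and the diene `C=C/C(=C\c1ccccc1)c1ncco1`.

Reading across the arrow, C6-C8 breaks and C5-O4 breaks. C6-C3 rises to a double bond, C7-C5 rises to a double bond, O4-C8 rises to a double bond, and C3-C7 drops to a single bond. The hydrogens stay where they are: C6 keeps two, C3 keeps one and C5 keeps one. The phenyl group stays on C5 and the oxazolyl group stays on C7.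

As drawn, from left to right, this step is a retro-hetero-Diels-Alder loss of carbon dioxide from a 3,6-dihydro-2-pyranone to a diene.

From the structures alone, the forecaster reasoned that no intermediate would be required and that both bonds would rupture through a single cyclic transition state. The forecaster reasoned that stretching C5-O4 would build partial positive character on the benzylic carbon C5, which would spread into the phenyl ring and, it mistakenly thought, through the developing C7-C5 double bond into the oxazolyl group (that group sits on C7, the middle carbon of the allyl unit, and conjugation carries such a charge to C3 instead). It reasoned that the oxygen end of that bond would carry negative character comfortably because O4 was bonded to the carboxyl carbon. The forecaster thought that C6-C8 would find no comparable stabilization of charge at either of its ends. The forecaster concluded that C5-O4 would lengthen ahead of C6-C8 on a path of one stage. For the barrier, the forecaster reasoned that the two breaking bonds would raise it and that the benzylic and conjugating groups would lower it. The forecaster argued that the gain from forming carbon dioxide would come only late. It reasoned that the reaction energy should be roughly balanced and that the transition state should therefore sit midway along the path.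

Now to the path itself. Unless something else is named, an energy here is an electronic energy at B3LYP-D3(BJ)/def2-SVP in the gas phase, and a barrier is counted from the minimum at the reactant end of the path. By bond order is meant the Wiberg bond order in the IAO basis, by charge the IAO charge. On the overall course of the step: the blind forecast that the path would run in one stage holds: the path runs in one stage.

The bonds to watch are C6-C8 and C5-O4, the two that break. On the way up, at 26% of the stretch of the path in which the bonds change the electronic energy at B3LYP-D3(BJ)/def2-SVP in the gas phase is 27.0 kcal/mol above the minimum at the reactant end of the path, with C6-C8 at 1.56 Å (bond order 0.89), C5-O4 at 1.90 Å (0.63).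

Where does the transition state lie? The transition state lies at 56% of the stretch of the path in which the bonds change. The blind forecast that the transition state would be central holds: judged by how far the bond changes have come, the transition state is central.

How high is that saddle point? The calculation gives a barrier of 38.2 kcal/mol in electronic energy above the minimum at the reactant end of the path at B3LYP-D3(BJ)/def2-SVP in the gas phase. Beside that figure stands a barrier of 45.8 kcal/mol in electronic energy above the minimum at the reactant end of the path at ωB97M-V/def2-TZVP//B3LYP-D3(BJ)/def2-SVP in the gas phase. As for the height, the blind forecast of 31.0 kcal/mol for the barrier in electronic energy above the minimum at the reactant end of the path at B3LYP-D3(BJ)/def2-SVP in the gas phase came out 7.2 kcal/mol too low.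

Do the two breaking bonds change at once or one after the other? C5-O4 reaches half of its change at 41% of the stretch of the path in which the bonds change, and C6-C8 reaches half of its change at 62% of that stretch. At the transition state, C5-O4 is further along than C6-C8. The blind forecast that C5-O4 would change before C6-C8 along the path holds: along the path C5-O4 changes before C6-C8.

Beyond the transition state the same two distances are the ones to read: at 75% of the stretch of the path in which the bonds change the electronic energy at B3LYP-D3(BJ)/def2-SVP in the gas phase is 31.9 kcal/mol above the minimum at the reactant end of the path, with C6-C8 at 2.05 Å (bond order 0.27), C5-O4 at 2.34 Å (0.08). The point at 75% of that stretch is not the path's end: its energy stands 32.5 kcal/mol above the minimum at the product end of the path. The step has a reaction energy in electronic energy between the minima at the two ends of the path at B3LYP-D3(BJ)/def2-SVP in the gas phase that comes to -0.6 kcal/mol.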